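`C[C@@H:8]1[CH:6]=[C:4](Cl)[CH2:1][C:9](=O)[O:5]1`

Notes for later, starting from the groups as drawn: chlorine sits on C4, a methyl group and a hydrogen on C8, a carbonyl oxygen on C9, two hydrogens on C1, and one hydrogen on C6, in `C[C@@H:8]1[CH:6]=[C:4](Cl)[CH2:1][C:9](=O)[O:5]1>>C/[CH:8]=[CH:6]/[C:4](Cl)=[CH2:1].O=[C:9]=[O:5]`. As drawn, from left to right, this step is a retro-hetero-Diels-Alder loss of carbon dioxide from a 3,6-dihydro-2-pyranone to a diene.

The reactant is one six-membered ring with a single ring oxygen, and the ester group is built into that ring. Going round it: C8, then C6, C4, C1, C9, O5, and back to C8. C8 is the saturated carbon bonded to the ring oxygen O5, and it is the one stereocentre of the molecule. The ring alkene is C4-C6, with the chlorine at its C4 end. C1 is a methylene group between C4 and the carbonyl carbon C9. C9 is bonded to C1, to O5 and to its carbonyl oxygen.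

Two bonds break: C1-C9 and C8-O5. These are the two ring bonds that tie C9 and O5 to the carbon part of the ring. C4-C6 drops to a single bond. C1-C4 rises to a double bond, and so does C6-C8. O5-C9 also rises to a double bond. The ring is gone in the products and so is the stereocentre: C1 is now a terminal methylene group, the chlorine sits on an inner carbon of the diene, the new C6-C8 double bond is drawn trans with the methyl group on C8, and C9 bears two equal oxygens in carbon dioxide.

Electronic energies in the gas phase, barriers from the reactant at its lowest located minimum; both levels on geometries from B3LYP-D3(BJ)/def2-SVP. This step's barrier reads 34.6 kcal/mol at B3LYP-D3(BJ)/def2-SVP and 40.4 kcal/mol at ωB97M-V/def2-TZVP, a move by +5.8 kcal/mol. The 476 steps of its class computed alike show +5.8 kcal/mol in the median for that change, eight of ten between +4.9 kcal/mol and +7.3 kcal/mol: this step lies inside that span. Add the class's median to a barrier at B3LYP-D3(BJ)/def2-SVP: in eight of ten or more of these steps the sum lay within 1.5 kcal/mol of the barrier at ωB97M-V/def2-TZVP; on a next step of the class allow for as much. For this step the sum is 40.4 kcal/mol and the barrier at ωB97M-V/def2-TZVP 40.4 kcal/mol: 0.0 kcal/mol apart, within the allowance.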